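I start with the bonds. The starting structure is `O=[C:1](C[CH:7](O)[CH:5]=O)[OH:2]`, a chain with an aldehyde end, a hydroxyl-bearing carbon, a methylene group and a carboxylic acid end. Two paths leave it, and both cut the aldehyde carbon off its neighbour.

Path 2 reads `O=[C:1](C[CH:7](O)[CH:5]=O)[OH:2]>>O=[C:1]1C[CH:7]1O.O=[CH:5][OH:2]`. C7-C1 forms. C5-O2 forms. C7-C5 breaks. C1-O2 breaks. I read the swap this way: C7 hands its formyl group to the acid hydroxyl O2, and C7 takes the place of O2 on C1. C7 and C1 already share the methylene carbon, so a three-membered ring closes in `O=[C:1]1C[CH:7]1O`. The other fragment is `O=[CH:5][OH:2]`. The reacting atoms C7, C5, O2 and C1 form a ring of four atoms at the transition state.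

Path 1 carries labels of its own: `O=[CH:5][CH:7](C[C:1](O)=[O:9])[OH:8]>>O=[CH:5][C:1](O)(C[CH:7]=[O:8])[OH:9]`. C1-C5 forms. O9-H8 forms. C5-C7 breaks. O8-H8 breaks. Here the formyl carbon C5 moves from C7 to the acid carbon C1. The hydroxyl hydrogen H8 moves from O8 to the carbonyl oxygen O9. C7-O8 rises to a double bond, C1-O9 drops to a single bond. The product `[O:8]=[CH:7]C[C:1](O)([OH:9])[CH:5]=O` is one molecule, with two hydroxyl groups on C1 and a new aldehyde at C7. The reacting atoms form a ring of six atoms at the transition state.

I set my questions. How far have the bonds come at each saddle point? Which bond is furthest? How high is each barrier? What does each product side come to?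

I need a yardstick for bonds: by bond order is meant the Wiberg bond order in the IAO basis, by charge the IAO charge, at B3LYP-D3(BJ)/def2-SVP.

I take path 2. I ask about the mean progress, and the four forming and breaking bonds have made 60% of their change in bond order on average at the transition state of path 2. Where on the path does that put the saddle point? I note that the transition state of path 2 is central. Now the single bonds. For the formyl carbon, at the transition state of path 2, C7-C5 is further along than C5-O2. For the two breaking bonds, C7-C5 is further along than C1-O2 at the transition state of path 2. How evenly do the four bonds move? I find a synchronicity of 0.89 at the transition state of path 2.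

I turn to path 1. In the six-atom ring the four forming and breaking bonds have made 62% of their change in bond order on average at the transition state of path 1. On its position, the transition state of path 1 is late. What does the hydrogen do? I see that O8-H8 and O9-H8 are about equally far along at the transition state of path 1. What of the new carbon-carbon bond? Here at the transition state of path 1, C1-C5 is less advanced than O9-H8, and at the transition state of path 1, C1-C5 is less advanced than O8-H8. The evenness comes out as a synchronicity of 0.84 at the transition state of path 1.

I put the two means side by side: the mean share of their change in bond order that the four forming and breaking bonds have made at the transition state of path 1, 62%, and that at the transition state of path 2, 60%, are about the same.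

Now energies. The convention comes in once: unless something else is named, an energy here is an electronic energy at ωB97M-V/def2-TZVP on geometries from B3LYP-D3(BJ)/def2-SVP in the gas phase, and a barrier is counted from the minimum at the reactant end of the path.

What do the product sides come to? In the calculation the reaction energy in electronic energy between the minima at the two ends of the path at ωB97M-V/def2-TZVP//B3LYP-D3(BJ)/def2-SVP in the gas phase on path 2, 48.3 kcal/mol, is higher than that on path 1, 19.5 kcal/mol.

How high are the barriers, from the common reactant minimum? The computed answer is that from path 1 to path 2 the barrier in electronic energy above the minimum at the reactant end of the path at ωB97M-V/def2-TZVP//B3LYP-D3(BJ)/def2-SVP in the gas phase goes up by 25.3 kcal/mol, from 74.5 kcal/mol to 99.8 kcal/mol.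

I check the geometry's own level as well. Path 1 has a 69.2 kcal/mol barrier in electronic energy above the minimum at the reactant end of the path at B3LYP-D3(BJ)/def2-SVP in the gas phase on path 1. Path 2 has a 99.0 kcal/mol barrier in electronic energy above the minimum at the reactant end of the path at B3LYP-D3(BJ)/def2-SVP in the gas phase on path 2.

I commit to the verdict: path 1 is favoured over path 2, of the paths computed.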